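Question: for the addition of `C/[CH:2]=[CH:8]\C` to `[CH:6]#[C:5][N:4]=[O:7]`, which bonds change, and how high is the barrier at each level of theory applied to the optimised structures?

Two new bonds are needed: C8-C6 forms between an alkene carbon and the terminal alkyne carbon, and C2-O7 forms between the second alkene carbon and the nitroso oxygen. Within the alkene, C8-C2 drops to a single bond. Within the nitroso alkyne, N4-O7 drops to a single bond, N4-C5 rises to a double bond, and C5-C6 is drawn triple at the start and double in the product. With labels the whole change is `C/[CH:2]=[CH:8]\C.[O:7]=[N:4][C:5]#[CH:6]>>C[CH:2]1[O:7][N:4]=[C:5]=[CH:6][CH:8]1C`. The product `C[CH:8]1[CH:6]=[C:5]=[N:4][O:7][CH:2]1C` is a six-membered ring that carries a methyl group on C2 and a methyl group on C8. At the saddle point the reacting atoms form a ring of six atoms, namely C2, C8, C6, C5, N4 and O7.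

The structures tell which bonds change; they give no height for the barrier. What does the level that found the geometries give, and what do the two further levels give as single points on those same structures? The convention comes before any value: unless something else is named, an energy here is an electronic energy at B3LYP-D3(BJ)/def2-SVP in the gas phase, and a barrier is counted from the separated molecules.

For the addition the calculation finds a barrier of 12.1 kcal/mol in electronic energy above the separated molecules at B3LYP-D3(BJ)/def2-SVP in the gas phase. The next level in turn yields a barrier of 19.7 kcal/mol in electronic energy above the separated molecules at M06-2X/def2-TZVP//B3LYP-D3(BJ)/def2-SVP in the gas phase. As for the shift, set against B3LYP-D3(BJ)/def2-SVP, M06-2X/def2-TZVP//B3LYP-D3(BJ)/def2-SVP raises the barrier, counted from the separated molecules, by 7.6 kcal/mol, both in electronic energy in the gas phase. The third level returns a barrier of 19.2 kcal/mol in electronic energy above the separated molecules at ωB97M-V/def2-TZVP//B3LYP-D3(BJ)/def2-SVP in the gas phase. Here, set against B3LYP-D3(BJ)/def2-SVP, ωB97M-V/def2-TZVP//B3LYP-D3(BJ)/def2-SVP raises the barrier, counted from the separated molecules, by 7.1 kcal/mol, both in electronic energy in the gas phase.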